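`C[C@@H:3]1[CH:5]=[C:6](OC(F)(F)F)[O:8]1>>C/[CH:3]=[CH:5]/[C:6](OC(F)(F)F)=[O:8]`

`C[Si](C)(C)C[C:6]1=[CH:5][C@H:3](C)[O:8]1>>C[Si](C)(C)C[C:6](/[CH:5]=[CH:3]/C)=[O:8]`

Taken from left to right as drawn, the one reaction is a four-electron ring opening of a 2H-oxete and so is the other.

Both reactions share the same core: a methyl group on C3 and the atoms C3, C5, C6 and O8. On the left-hand side of each, these four atoms form a four-membered ring, with the ring double bond between C6 and C5. On the right-hand side of each stands an open chain that runs from C3 through C5 to C6, with O8 bound to C6 alone as a carbonyl oxygen. The drawn changes are the same for the trifluoromethoxy member and the (trimethylsilyl)methyl member. O8-C3 breaks, and the ring is gone. O8-C6 rises to a double bond, C5-C3 rises to a double bond, and C6-C5 drops to a single bond. The one group that is changed sits on C6, an atom whose bonds change, on both sides of the arrow. The trifluoromethoxy member has it bound to C6 through an oxygen, and the (trimethylsilyl)methyl member through a methylene carbon. On the left-hand side, C6 carries this group as a ring carbon next to O8 and C5. On the right-hand side, it carries the group as the carbonyl carbon, which makes the trifluoromethoxy member's product an ester and the (trimethylsilyl)methyl member's product a ketone.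

A reaction energy is, for both members, the difference between the reactant and the product, each at its lowest located minimum, left-hand side subtracted from right-hand side; gas phase and electronic energy are common to the four reaction energies; structures are not part of the comparison: reactants and products are those optimised at B3LYP-D3(BJ)/def2-SVP for both levels; reaction energies are ranked with their signs, the more negative being the lower, and not ranked at 1.0 kcal/mol or less apart.

For the reaction energy at M06-2X/def2-TZVP the calculation returns -37.1 kcal/mol for the trifluoromethoxy member and -24.9 kcal/mol for the (trimethylsilyl)methyl member; the difference comes to 12.2 kcal/mol, and the lower value belongs to the trifluoromethoxy member.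

At ωB97M-V/def2-TZVP the trifluoromethoxy member shows a reaction energy of -37.7 kcal/mol, the (trimethylsilyl)methyl member one of -24.9 kcal/mol; the trifluoromethoxy member's reaction energy is the lower of the two, by 12.8 kcal/mol.

The difference, the (trimethylsilyl)methyl member's reaction energy less the trifluoromethoxy member's, is itself a reaction energy: that of a formal exchange, the (trimethylsilyl)methyl member's reaction run forwards and the trifluoromethoxy member's run backwards.

The trifluoromethoxy member's reaction energy shifts by -0.6 kcal/mol between M06-2X/def2-TZVP and ωB97M-V/def2-TZVP; the (trimethylsilyl)methyl member's shifts by 0.0 kcal/mol; the difference was +12.2 kcal/mol and becomes +12.8 kcal/mol: a change of 0.6 kcal/mol.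

In this class, where 368 pairs of 264 reactions are counted, a reaction energy shifts by 0.3 kcal/mol in the median, a difference by 0.4 kcal/mol (sizes only); eight in ten differences change by 0.8 kcal/mol at most; a lower member can be named at M06-2X/def2-TZVP in 296 pairs: at ωB97M-V/def2-TZVP the same member is lower in 280, the other in none, and the call is too close in 16; this pair is part of that count.

For a pair of the class that was not counted, take the difference at ωB97M-V/def2-TZVP to be its value at M06-2X/def2-TZVP: within 0.8 kcal/mol of that value eight times out of ten; in 280 of the 296 ranked pairs the lower member stays the same; here the difference is no steadier than a single reaction energy, whose median shift is 0.3 kcal/mol against 0.4 kcal/mol; whether either level is right in itself, these counts do not say.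

The rule, applied to this pair, misses by 0.6 kcal/mol, within the 0.8 kcal/mol allowed; and the trifluoromethoxy member keeps the lower reaction energy from M06-2X/def2-TZVP to ωB97M-V/def2-TZVP.

How often such an estimate holds was counted on some computed cases of the class; for further cases it may hold less often.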